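`CC/[C:2]([CH:7]=[CH2:6])=[CH:9]/[CH:11]=[CH:1]\[CH3:10]>>CC[C:2](=[CH:7]/[CH3:6])/[CH:9]=[CH:11]\[CH:1]=[CH2:10]`

`Oc1ccc(/[C:2]([CH:7]=[CH2:6])=[CH:9]/[CH:11]=[CH:1]\[CH3:10])cc1>>Oc1ccc([C:2](=[CH:7]/[CH3:6])/[CH:9]=[CH:11]\[CH:1]=[CH2:10])cc1`

Taken from left to right as drawn, the one reaction is a [1,7]-sigmatropic hydrogen shift and so is the other.

Same in both: an open chain of seven carbons, running C6, C7, C2, C9, C11, C1, C10. The reaction drawn first is the ethyl member, the one drawn second the 4-hydroxyphenyl member. Left-hand side of each: a triene with a methylene end at C6 and a methyl end at C10, and H10 is one of the hydrogens of that methyl. Right-hand side of each: an isomeric triene with the ends swapped, C10 now the methylene end and C6 the methyl end, H10 among its hydrogens. Bond by bond, for both members: H10-C6 is new, H10-C10 is gone. C7-C6, C9-C2 and C1-C11 drop to single bonds; C2-C7, C11-C9 and C10-C1 rise to double bonds. The one group that differs is the group on C2: ethyl in the one member, 4-hydroxyphenyl in the other. Note for later: it sits on C2 on both sides, directly on an atom whose bonds change, with C2 in both C9-C2 and C2-C7. Along the chain, C2 is two bonds from C6 and four bonds from C10, the two carbons that hold H10.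

Either member's reaction energy is a difference between the reactant and the product, each at its lowest located minimum: right-hand side less left-hand side; reactants and products keep their gas-phase structures, and the solvent model is applied to these in a single-point calculation; which member has the lower, that is the more negative, reaction energy is said only for differences above 1.0 kcal/mol; the level B3LYP-D3(BJ)/def2-SVP and electronic energy are common to the four reaction energies.

In the gas phase the ethyl member shows a reaction energy of 2.6 kcal/mol, the 4-hydroxyphenyl member one of 1.6 kcal/mol; the two differ by 1.0 kcal/mol: too close to call.

For the reaction energy in a conductor-like polarizable continuum model of acetonitrile the calculation returns 3.2 kcal/mol for the ethyl member and 1.9 kcal/mol for the 4-hydroxyphenyl member; the 4-hydroxyphenyl member's reaction energy is the lower of the two, by 1.3 kcal/mol.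

The difference, the 4-hydroxyphenyl member's reaction energy less the ethyl member's, is what a formal exchange would cost or give: the 4-hydroxyphenyl member's reaction forwards together with the ethyl member's backwards.

As the medium changes, the ethyl member's reaction energy shifts by +0.6 kcal/mol, the 4-hydroxyphenyl member's by +0.3 kcal/mol; the difference was -1.0 kcal/mol and becomes -1.3 kcal/mol: a change of 0.3 kcal/mol.

Within the class (140 counted pairs from 63 reactions), this change of medium shifts a reaction energy by 0.2 kcal/mol and the difference within a pair by 0.2 kcal/mol, median sizes; in eight pairs out of ten the difference changes by at most 0.6 kcal/mol; ranking is possible in the gas phase for 90 pairs: in the conductor-like model of acetonitrile the ranking comes out the same in 87, opposite in none, too close to call in 3; this pair was itself counted.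

If the pair is a new one of this class, the difference in the gas phase is kept as the estimate in the conductor-like model of acetonitrile, with 0.6 kcal/mol either way covering eight cases out of ten; the ranking is kept in 87 of 90 ranked pairs; here the difference is no steadier than a single reaction energy, whose median shift is 0.2 kcal/mol against 0.2 kcal/mol; the 0.6 kcal/mol reflects how the differences scatter, not how accurate the continuum model is.

Carried over unchanged, this pair's difference would be off by 0.3 kcal/mol, within the 0.6 kcal/mol allowed; and a ranking is possible in the conductor-like model of acetonitrile (the 4-hydroxyphenyl member lower) but not in the gas phase.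

How often such an estimate holds was counted on some computed cases of the class; for further cases it may hold less often.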